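The bonds to be made and broken can be read off the labels of this reaction: `CC[C:7](=[CH2:6])[CH:5]=[O:4].C1C[CH:2]=[CH:3]1>>CC[C:7]1=[CH:5][O:4][C@@H:2]2CC[C@@H:3]2[CH2:6]1`. The step drawn here, read from left to right, is a hetero-Diels-Alder reaction of a heterodiene with an alkene. Two bonds have to be made, C6-C3 and O4-C2, and none is broken outright; the other four changes are changes of order. The carbon-oxygen double bond C5-O4 drops to a single bond, C6-C7 drops to a single bond, and C3-C2 drops to a single bond. C7-C5, a single bond in the starting material, rises to a double bond.

The heterodiene is `[CH2:6]=[C:7]([CH:5]=[O:4])CC`, an unsaturated aldehyde. Its four reacting atoms run in a chain from the methylene end C6 through C7 and the aldehyde carbon C5 to the oxygen O4. C7 carries an ethyl group, C5 carries one hydrogen, and C6 carries two. The alkene is `[CH:2]1=[CH:3]CC1`, cyclobutene, a four-carbon ring whose double bond is C3-C2. Each of C2 and C3 carries one hydrogen and one ring methylene group, and the alkene has no substituent beyond the ring. At the saddle point the reacting atoms form a ring of six atoms, and the transition state is endo.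

The product `CC[C:7]1=[CH:5][O:4][C@@H:2]2CC[C@@H:3]2[CH2:6]1` has a new six-membered ring of one oxygen and five carbons, fused to the four-carbon ring along C2-C3. O4 links C2 and C5, C6 is a ring methylene between C7 and C3, and the ring double bond joins C5 to C7, which keeps the ethyl group. C2 and C3, each with one hydrogen, are stereocentres as drawn.

Gas phase, electronic energies, barriers from the separated molecules; the geometries come from B3LYP-D3(BJ)/def2-SVP. From B3LYP/def2-SVP to B3LYP-D3(BJ)/def2-SVP this step's barrier goes from 24.5 kcal/mol to 16.7 kcal/mol: by -7.8 kcal/mol. Eight of ten of the 153 steps of its class computed alike show a move between -8.5 kcal/mol and -6.5 kcal/mol, with a median of -7.4 kcal/mol: this step lies inside that span. A next step of this class computed alike: its barrier at B3LYP/def2-SVP plus the class's median, give or take 1.1 kcal/mol, is what to expect at B3LYP-D3(BJ)/def2-SVP: it held in eight of ten or more of these steps. On this step itself 24.5 kcal/mol with the median added gives 17.1 kcal/mol, 0.4 kcal/mol from the 16.7 kcal/mol at B3LYP-D3(BJ)/def2-SVP: within that allowance.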